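`c1(C#N)c(F)cc(C2[N:3]=[C:2](N(CC=2c2ccc(c(F)c2)OC)C)[N:5]2[CH2:4][CH2:1][CH:8]([NH2:6])[CH2:7][CH2:9]2)cc1`

A: The part that moves is the saturated ring C4-C1-C8-C7-C9-N5, which closes through a bond from C9 back to N5. `c1(C#N)c(F)cc(C2[N:3]=[C:2](N(CC=2c2ccc(c(F)c2)OC)C)[N:5]2[CH2:4][CH2:1][CH:8]([NH2:6])[CH2:7][CH2:9]2)cc1` In this drawing N5 also binds C2 of the unsaturated ring, and C8 carries the amino group N6.

B: What does that ring do?

A: The motion is a piperidine ring leaving its chair.

B: What did the calculation?

A: Both energies and geometries rest on the neural network potential OrbMol v2.

B: The forecaster began from cyclohexane, reasoning that a saturated ring of this kind paid a familiar cost to leave its chair and that its twist-boat lay well above the chair. N5 looked unlike an ordinary amine nitrogen, with its lone pair delocalised into the guanidine carbon C2, and the forecaster judged that this nearly planar nitrogen and its shorter carbon-nitrogen bonds eased the torsions and took a little off both the barrier and the end. The guanidine unit seemed to press on C4 and C9 through crowding with the methylated ring nitrogen on one side and N3 on the other, and the twist-boat appeared to offer some further relief while conjugation stayed largely intact. The amino group on C8 was judged far from the heterocycle and roughly pseudo-equatorial in the twist-boat, adding little strain, and its weak reach across the ring earned no credit, N5 being a poor acceptor. The aryl rings seemed too remote to matter. The forecaster therefore settled on a barrier a little under that of cyclohexane and an end well above the chair.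

A: The two minima are a chair and a twist-boat. N6 on C8 is equatorial in the starting chair.

B: How tall is the barrier?

A: The measure is gas-phase electronic energy, from the starting minimum. The path passes a saddle point 8.9 kcal/mol above the start. The path started from a single starting conformer. For the barrier the guess came to 9.5 kcal/mol, 0.6 kcal/mol too high.

B: And the end of the step?

A: The end lies 6.2 kcal/mol above the start. That leaves 2.7 kcal/mol for the reverse step. The guess for the end minus the start, 5.0 kcal/mol, turned out 1.2 kcal/mol too low.

B: What happens at N5?

A: The total of the bond angles around N5 reads 359° at the saddle, against about 350° in the chair and about 350° in the twist-boat. At the saddle point the departure from flat about C2-N5 comes to about 10°.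

B: And the ring as a whole?

A: The ring's puckering amplitude moves from 0.56 Å through 0.59 Å at the saddle to 0.77 Å.

B: What reference stands behind those energies?

A: The potential imitates ωB97M-V with def2-TZVPD.

B: And what of the path past the twist-boat?

A: The opposite chair lies beyond this step and was left out.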